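In `Fc1cccc([C@@H:9]2[CH:6]=[CH:5][S:8]2)c1>>Fc1cccc(/[CH:9]=[CH:6]/[CH:5]=[S:8])c1`, the one bond that has to be broken is S8-C9, and the bonds that have to change in their drawn order are S8-C5, C6-C9 and C5-C6. As drawn, from left to right, this step is a four-electron ring opening of a 2H-thiete. The reactant is a four-membered ring of one sulfur and three carbons, with one double bond in the ring. The substituent at C9 is a phenyl ring with a fluorine meta to the point of attachment, and C9 is the one stereocentre of the reactant. The product is an open-chain thioaldehyde, conjugated with an alkene and through it with the same aryl group. Breaking S8-C9 opens the ring and leaves its four atoms in an unbranched chain that runs S8, C5, C6, C9. No pair of atoms becomes bonded that was apart in the reactant. S8-C5 rises to a double bond, and this is the thiocarbonyl group at the end of the chain. C6-C9 rises to a double bond, with the aryl group and C5 trans across it. C5-C6, the double bond of the ring, drops to a single bond. The stereocentre at C9 is gone on the product side, where C9 is an alkene carbon. The two reaction energies told here are taken between the reactant and the product, each at its lowest located minimum, as the product side's energy less the reactant side's; the class is one in which one molecule becomes another; everything here is at B3LYP-D3(BJ)/def2-SVP in the gas phase, the geometries and harmonic frequencies too; 298.15 K, every species an ideal gas at 1 atm; the entropy term means minus the temperature times the entropy of the product side less that of the reactant side, so lost entropy shows as a plus. The correction of this step is -0.4 kcal/mol: its reaction energy is -14.3 kcal/mol in electronic energy and -14.7 kcal/mol in free energy. -0.8 kcal/mol is the entropy term by itself: with the count of molecules unchanged, translation carries over and rotation nearly so; beside the entropy term stands +0.4 kcal/mol of zero-point energy and thermal enthalpy. For the 17,607 computed steps of whatever class in which one molecule becomes another, the largest with 26 non-hydrogen atoms, the corrections have +0.1 kcal/mol as their median, and four in five of them lie from -1.6 kcal/mol to +3.1 kcal/mol; without a class to go by, the rule by the count of molecules gives the estimate: the electronic reaction energy itself, with a margin of 3.0 kcal/mol. -1.0 kcal/mol is the median correction of 106 counted steps of this one class; four in five of them lie from -1.6 kcal/mol to -0.2 kcal/mol; the step told here stands inside that range. The class's own rule puts the reaction energy in free energy of a further step of the class at its electronic reaction energy less 1.0 kcal/mol, margin 0.8 kcal/mol (how far that range reaches from its median: at least four in five of the counted steps stay within that margin); the two margins come from how far the corrections scatter; the error of the level itself is in neither; the class's margin, 0.8 kcal/mol, is more than half of its median correction's 1.0 kcal/mol: the class's rule tells the sign of the correction rather than its size. This step by the count of molecules: -14.3 kcal/mol unchanged, against -14.7 kcal/mol from the calculation, a gap of 0.4 kcal/mol, inside the count's margin of 3.0 kcal/mol. Worked with the class's median, -14.3 kcal/mol less 1.0 kcal/mol comes to -15.3 kcal/mol, which lies 0.6 kcal/mol from the computed -14.7 kcal/mol, inside the class's margin of 0.8 kcal/mol; on this step the rule by the count of molecules is the closer of the two. B3LYP-D3(BJ)/def2-SVP puts this step's electronic reaction energy too low: on the same geometries ωB97M-V/def2-TZVP gives -6.6 kcal/mol.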